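`C[C:7]1(C)[N:6]=[N:8][C:4](C)(C)[S:2]1`

C7-N6 and N8-C4 are the two bonds to break in `C[C:7]1(C)[N:6]=[N:8][C:4](C)(C)[S:2]1>>C[C:7](C)=[S+:2][C-:4](C)C.[N:6]#[N:8]`; no bond forms between atoms that were apart. The step drawn here, read from left to right, is a loss of dinitrogen from a 2,5-dihydro-1,3,4-thiadiazole to a reactive thiocarbonyl ylide, which goes on to a thiirane in the Barton-Kellogg olefination. Reactant first: a five-membered ring running S2, C7, N6, N8, C4 and back to S2, with N6-N8 drawn double and every other ring bond single. C7 and C4 each carry two methyl groups, and each is bonded to S2 and one nitrogen. Both carbon-nitrogen bonds go, and the nitrogen pair leaves as dinitrogen, with N6-N8 rising to a triple bond. New in the other product: C7-S2 rises to a double bond, S2 bears a formal plus charge, and C4, now with three neighbours, bears a formal minus charge.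

One level throughout, B3LYP-D3(BJ)/def2-SVP, gas phase, geometries and harmonic frequencies included; in this class one molecule passes through the saddle point; each barrier is taken from the reactant at its lowest located minimum. Zero-point energy is what a molecule's vibrations keep at absolute zero; a barrier takes in its change from starting point to saddle point. In electronic energy the barrier is 31.0 kcal/mol, with zero-point energy 28.0 kcal/mol: this step's correction comes to -3.0 kcal/mol. The corrections of 36 counted steps of the class have a median of -2.5 kcal/mol; four fifths lie from -2.8 kcal/mol to -2.3 kcal/mol; the step told here lies under that range. Expect a further step's barrier with zero-point energy to be its electronic barrier less 2.5 kcal/mol, with a margin of 0.3 kcal/mol, as in at least four of five counted steps of the class. The rule's answer for this step is 28.5 kcal/mol, the calculated barrier 28.0 kcal/mol; they part by 0.5 kcal/mol: outside the margin.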